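`C=C/C=C/[c:8]1o[cH:3][cH:4][cH:6]1.CCC[CH:7]=[O:5]`

What sits at the reacting atoms? In the furan ring, C8 carries the ring oxygen and a butadienyl chain, while C3 carries the ring oxygen and a hydrogen. On the aldehyde, C7 carries a propyl group and a hydrogen, and it is doubly bonded to O5. The step as drawn is `C=C/C=C/[c:8]1o[cH:3][cH:4][cH:6]1.CCC[CH:7]=[O:5]>>C=C/C=C/[C@:8]12O[C@H:3]([CH:4]=[CH:6]1)[C@@H:7](CCC)[O:5]2`. The step drawn here, read from left to right, is a hetero-Diels-Alder reaction of a diene with a heterodienophile.

What has to change? C3-C7 forms and C8-O5 forms, C7-O5 drops to a single bond, C3-C4 and C6-C8 drop to single bonds, and C4-C6 rises to a double bond. The saddle point in question is the exo one, and its reacting atoms form a ring of six.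

What would all this cost? The forecaster reasoned that the furan ring must surrender its ring stabilisation. It thought the dienyl chain would lose its conjugation with the ring at C8. It judged the aldehyde unactivated, and it reasoned that the carbonyl pi bond is stronger than an alkene's. The forecaster concluded that these costs would weigh on the barrier. The forecaster argued that the two new sigma bonds would roughly balance the lost stabilisation and the carbonyl pi bond in the reaction energy.

A sceptic first asks what any figure for the climb refers to. What follows is electronic energy at ωB97M-V/def2-TZVP on geometries from B3LYP-D3(BJ)/def2-SVP in the gas phase, with each barrier counted from the separated molecules, wherever nothing else is named. The calculation finds a barrier of 26.5 kcal/mol above the separated molecules, in electronic energy at ωB97M-V/def2-TZVP//B3LYP-D3(BJ)/def2-SVP in the gas phase. The blind forecast of 31.0 kcal/mol for the barrier in electronic energy above the separated molecules at ωB97M-V/def2-TZVP//B3LYP-D3(BJ)/def2-SVP in the gas phase proved 4.5 kcal/mol too high.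

Is that the whole answer to how high the climb is? Zero-point motion is the first thing to ask about, and with it comes a barrier of 28.3 kcal/mol above the separated molecules, in electronic energy with zero-point energy at ωB97M-V/def2-TZVP//B3LYP-D3(BJ)/def2-SVP in the gas phase. Enthalpy is next, with a barrier of 27.4 kcal/mol above the separated molecules, in enthalpy at ωB97M-V/def2-TZVP//B3LYP-D3(BJ)/def2-SVP in the gas phase.

The free energy of activation is the difference in free energy between the saddle point and the separated reactants at a given temperature and standard state, the quantity that enters a rate expression. The harmonic treatment yields a barrier of 41.6 kcal/mol above the separated molecules, in free energy (harmonic, 1 atm) at ωB97M-V/def2-TZVP//B3LYP-D3(BJ)/def2-SVP in the gas phase. What of the low modes? Their treatment yields a barrier of 42.4 kcal/mol above the separated molecules, in free energy (low modes after Grimme, 1 atm) at ωB97M-V/def2-TZVP//B3LYP-D3(BJ)/def2-SVP in the gas phase. And the standard state? The harmonic treatment now offers a barrier of 39.7 kcal/mol above the separated molecules, in free energy (harmonic, 1 M) at ωB97M-V/def2-TZVP//B3LYP-D3(BJ)/def2-SVP in the gas phase. The low-mode treatment offers a barrier of 40.5 kcal/mol above the separated molecules, in free energy (low modes after Grimme, 1 M) at ωB97M-V/def2-TZVP//B3LYP-D3(BJ)/def2-SVP in the gas phase.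

Does the method matter on unchanged geometries? The barrier in electronic energy above the separated molecules in the gas phase, always with the saddle point and the minima on both sides as optimised at B3LYP-D3(BJ)/def2-SVP, comes to 25.9 kcal/mol at B3LYP-D3(BJ)/def2-SVP, 24.4 kcal/mol at B3LYP-D3(BJ)/6-31G(d), 29.5 kcal/mol at B3LYP-D3(BJ)/def2-TZVP, 29.5 kcal/mol at M06-2X/def2-TZVP and 26.5 kcal/mol at ωB97M-V/def2-TZVP. Each level can then be set against the one that made the geometries. With B3LYP-D3(BJ)/def2-SVP as the reference, B3LYP-D3(BJ)/6-31G(d)//B3LYP-D3(BJ)/def2-SVP gives a barrier, counted from the separated molecules, that is 1.5 kcal/mol lower, in electronic energy in the gas phase. The same reference serves for the two remaining levels: with B3LYP-D3(BJ)/def2-SVP as the reference, B3LYP-D3(BJ)/def2-TZVP//B3LYP-D3(BJ)/def2-SVP gives a barrier, counted from the separated molecules, that is 3.6 kcal/mol higher, in electronic energy in the gas phase, and with B3LYP-D3(BJ)/def2-SVP as the reference, M06-2X/def2-TZVP//B3LYP-D3(BJ)/def2-SVP gives a barrier, counted from the separated molecules, that is 3.6 kcal/mol higher, in electronic energy in the gas phase.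

Where does the step lead? The separated sides show a reaction energy of 5.1 kcal/mol between the separate, relaxed molecules of the two sides, in electronic energy at ωB97M-V/def2-TZVP//B3LYP-D3(BJ)/def2-SVP in the gas phase. As for the balance of the two sides, the blind forecast of 2.0 kcal/mol for the reaction energy in electronic energy between the separate, relaxed molecules of the two sides at ωB97M-V/def2-TZVP//B3LYP-D3(BJ)/def2-SVP in the gas phase proved 3.1 kcal/mol too low. The path itself shows a reaction energy of 11.2 kcal/mol between the minima at the two ends of the path, in electronic energy at ωB97M-V/def2-TZVP//B3LYP-D3(BJ)/def2-SVP in the gas phase.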